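In the reaction `COC(=O)c1ccc([C:4]2=[CH:8][CH2:6][CH:2]=[CH:11][CH2:7]2)cc1>>COC(=O)c1ccc(-[c:4]2[cH:8][cH:6][cH:2][cH:11][cH:7]2)cc1.[H][H]`, a six-membered carbon ring bears at C4 an aryl ring whose para position holds the methyl ester group. That aryl ring and its ester group are drawn alike on both sides of the arrow, and none of their atoms is labelled. The events of the step lie in the other ring. Its two double bonds are C8-C4 and C11-C2, and two methylene carbons, C6 and C7, separate them. C6 stands between C8 and C2, and C7 stands between C4 and C11. C7 is therefore the methylene carbon next to the aryl-bearing C4, while C6 has C8 as its neighbour on that side. C2, C8 and C11 each carry one hydrogen and no other group. Going round the ring from C6 to C7 takes three bonds in either direction, so the two methylene carbons stand para to each other.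

The two sides of the arrow say what must happen. The product side has an aryl ring in place of this diene ring, with a hydrogen molecule beside it. C6 gives up H6 and C7 gives up H7: H6-C6 breaks, C7-H7 breaks, and H6-H7 forms. Each of C6 and C7 keeps one hydrogen. C6-C8, C6-C2, C4-C7 and C7-C11, drawn single in the reactant, gain double-bond character, whereas C8-C4 and C11-C2, drawn double, end as bonds of the new aryl ring. All of this belongs to the same step. The bond from C4 to the ester-bearing ring is drawn single on both sides, and in the product the two aryl rings are joined through it. How high is the barrier of this step?

Energies are electronic, at B3LYP-D3(BJ)/def2-SVP; the barrier is counted from the minimum at the reactant end of the path; each number in a solvent rests on single points at the gas-phase geometries and is set against the gas phase; 0.5 kcal/mol or less counts as about the same. For this loss of a hydrogen molecule the calculation finds a barrier of 46.1 kcal/mol in the gas phase. Acetonitrile lowers the barrier by 0.2 kcal/mol in the conductor-like model and leaves it unchanged to the tenth of a kcal/mol in SMD: both count as about the same as in the gas phase. Toluene lowers the barrier by 0.1 kcal/mol in the conductor-like model and raises it by 0.2 kcal/mol in SMD: both count as about the same as in the gas phase. In the conductor-like model the barrier comes out about the same in acetonitrile and in toluene: 0.1 kcal/mol apart. The charges are IAO charges. The named atoms are the ring carbons C4, C8, C6, C2, C11 and C7 with the hydrogens H6 and H7: H6-C6 and C7-H7 break, H6-H7 forms, and the ring bonds between those carbons change their order. The named atoms bear 0.33 e less charge, whatever its sign, at the transition state than at the reactant end of the path. Of every 100 steps computed alike whose named atoms bear over 0.10 e less charge, signs aside, at the transition state, acetonitrile in the conductor-like model lowers the barrier in 31, leaves it about the same in 35 and raises it in 34: this step is one of the 35 with about the same barrier; in SMD acetonitrile leaves this step's barrier about the same.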